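How high is the barrier of this step, and how far does the number differ from one level of theory to another?

Begin with the ring of atoms in which the bonds change, and take the step as drawn: `COc1ccccc1[C:9]([S:1][CH2:3][CH:2]=[CH2:6])=[CH2:4]>>COc1ccccc1[C:9](=[S:1])[CH2:4][CH2:6][CH:2]=[CH2:3]`. At the saddle point the reacting atoms S1, C3, C2, C6, C4 and C9 form a ring of six atoms, and its shape is a chair.

Let us read the structures slowly, atom by atom. In the reactant, C4 is double-bonded to C9, and C9 carries the benzene ring with its methoxy group. C9 is also joined to S1, S1 to C3 and C3 to C2, and C2 is double-bonded to C6. Now look at the product. C4-C6 is a new bond, and S1-C3 is lost. C9-S1 rises to a double bond, and so does C3-C2. C4-C9 drops to a single bond, and C2-C6 does likewise. As drawn, from left to right, this step is a Claisen-type [3,3]-sigmatropic rearrangement of an allyl vinyl or allyl aryl ether, sulfide or amine.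

The saddle point and the minima on both sides were optimised at B3LYP-D3(BJ)/def2-SVP in the gas phase. That gives us three open questions. How high does the saddle point stand above the reactant? What energy separates reactant and product? And what happens to those numbers when other levels are evaluated as single points on these same geometries?

We need a convention for the energies before we answer. Unless the sentence names something else, read every energy as electronic energy at B3LYP-D3(BJ)/def2-SVP in the gas phase and every barrier as measured from the reactant at its lowest located minimum.

Start at the level of the geometry. Here the step has a barrier of 19.1 kcal/mol at B3LYP-D3(BJ)/def2-SVP in the gas phase, in electronic energy, above the reactant at its lowest located minimum. Between its two ends, the calculation finds a -5.7 kcal/mol reaction energy at B3LYP-D3(BJ)/def2-SVP in the gas phase, in electronic energy, between the reactant and the product, each at its lowest located minimum.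

Now change the functional and keep the basis set. For the step, this calculation has a barrier of 19.6 kcal/mol at PBE0-D3(BJ)/def2-SVP//B3LYP-D3(BJ)/def2-SVP in the gas phase, in electronic energy, above the reactant at its lowest located minimum. Its energy between the two ends is a -6.4 kcal/mol reaction energy at PBE0-D3(BJ)/def2-SVP//B3LYP-D3(BJ)/def2-SVP in the gas phase, in electronic energy, between the reactant and the product, each at its lowest located minimum. Set against B3LYP-D3(BJ)/def2-SVP, PBE0-D3(BJ)/def2-SVP//B3LYP-D3(BJ)/def2-SVP moves the barrier, counted from the reactant at its lowest located minimum, by 0.5 kcal/mol: the two values count as about the same; both barriers are in electronic energy in the gas phase.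

Finally, change both the functional and the basis set. The step now has a barrier of 24.6 kcal/mol at M06-2X/def2-TZVP//B3LYP-D3(BJ)/def2-SVP in the gas phase, in electronic energy, above the reactant at its lowest located minimum. Its energy between the two ends is a -3.1 kcal/mol reaction energy at M06-2X/def2-TZVP//B3LYP-D3(BJ)/def2-SVP in the gas phase, in electronic energy, between the reactant and the product, each at its lowest located minimum. Set against B3LYP-D3(BJ)/def2-SVP, M06-2X/def2-TZVP//B3LYP-D3(BJ)/def2-SVP raises the barrier, counted from the reactant at its lowest located minimum, by 5.5 kcal/mol; both barriers are in electronic energy in the gas phase.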